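`C[N-:1][N+:7]#[C:8]C(F)(F)F.C[C:3](c1c(F)c(F)c(F)c(F)c1F)=[O:4]`

We begin with the ring of five atoms in which the bonds change: N1, N7, C8, O4 and C3. Let us put the whole reaction on the board: `C[N-:1][N+:7]#[C:8]C(F)(F)F.C[C:3](c1c(F)c(F)c(F)c(F)c1F)=[O:4]>>C[N:1]1[N:7]=[C:8](C(F)(F)F)[O:4][C@:3]1(C)c1c(F)c(F)c(F)c(F)c1F`. As drawn, from left to right, this step is a 1,3-dipolar cycloaddition of a nitrile imine to a carbonyl group. For the bonds we keep one convention throughout: charges are IAO charges and bond orders are Wiberg bond orders in the IAO basis.

Take the nitrile imine on the left, `C[N-:1][N+:7]#[C:8]C(F)(F)F`. N1 carries a methyl group and a formal negative charge, N7 carries a formal positive charge, and C8 carries the trifluoromethyl group. N7 and C8 are drawn with a triple bond between them. The carbonyl partner is `C[C:3](=[O:4])c1c(F)c(F)c(F)c(F)c1F`. Its C3 carries a methyl group and a pentafluorophenyl ring, and a double bond joins C3 to O4. N1 and C8 are the two ends of the chain in the nitrile imine, and C3 and O4 are the two ends of the carbonyl group. Each end of the chain meets one end of the carbonyl group, so a ring closes.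

On the right of the arrow, N1 keeps its methyl group and is joined to N7 and to C3. O4 is joined to C3 and to C8, and C8 still carries the trifluoromethyl group. C3 now carries four different groups. Two bonds form, C8-O4 and N1-C3. O4-C3 drops to a single bond. C8-N7 is drawn double on this side.

A word on what our energies mean before we read any: here the level is B3LYP-D3(BJ)/def2-SVP in the gas phase, energies are told in electronic energy and a barrier is measured from the complex of the two partners, save where something else is named.

We fix our eyes on the pair C8 and O4 and the pair N1 and C3. 2% into the stretch of the path in which the bonds change, the electronic energy at B3LYP-D3(BJ)/def2-SVP in the gas phase stands at 6.8 kcal/mol above the complex of the two partners; C8-O4 is 2.46 Å long (bond order 0.05), N1-C3 is 2.55 Å long (0.06).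

Where does the transition state lie? The transition state lies at 42% of the stretch of the path in which the bonds change.

How high does it stand? The climb comes out as a barrier of 12.3 kcal/mol at B3LYP-D3(BJ)/def2-SVP in the gas phase, in electronic energy, above the complex of the two partners. Right beside it stands a barrier of 14.1 kcal/mol at ωB97M-V/def2-TZVP//B3LYP-D3(BJ)/def2-SVP in the gas phase, in electronic energy, above the complex of the two partners.

How far have the bond changes come at that saddle point? Judged by how far the bond changes have come at the transition state, 27% on average (under 40% early, over 60% late), the transition state is early; the per cent of the stretch says where it lies on the way, which is another measure. Along the path the bonds change in one stage.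

We go back to C8-O4 and N1-C3 at a second point of the stretch. 73% into the stretch of the path in which the bonds change, the electronic energy at B3LYP-D3(BJ)/def2-SVP in the gas phase stands at 3.4 kcal/mol below the complex of the two partners; C8-O4 is 1.57 Å long (bond order 0.80), N1-C3 is 1.96 Å long (0.60). The path goes on beyond the point at 73% of that stretch: the energy there is still 36.2 kcal/mol above the minimum at the product end of the path. The step carries a -39.6 kcal/mol reaction energy at B3LYP-D3(BJ)/def2-SVP in the gas phase, in electronic energy, between the minima at the two ends of the path.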